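The step to read is `c1cc(-c2cnc[c:1]([N:6]=[N+:9]=[N-:5])[n:7]2)co1>>c1cc(-c2cnc[c:1]3[n:6][n:9][n:5][n:7]23)co1`. C1 carries the azide group, bound through N6, with N9 in the middle of the chain and N5 at its end. Beside C1 in the six-membered ring stands N7, a ring nitrogen with no substituent of its own. A second ring nitrogen sits across the ring from N7. The other neighbour of N7 is a ring carbon bearing a furan ring, joined through a furan carbon that has no bond to the oxygen. In the product, N7-N5 is the new bond. C1, N6, N9, N5 and N7 now make a five-membered ring with four nitrogens, fused to the old six-membered ring. The formal charges that N9 and N5 carry in the azide are gone from the drawing.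

The step drawn here, read from left to right, is an azide-tetrazole ring closure.

A chemist planning around this azide wants one number for the climb, and here the trouble starts: a single saddle point can be quoted as several barriers, all correct. How high is the climb from the open azide to the saddle point? What exactly stands behind that number, and how far does it move when the same structures are treated by another method?

Before any energy, the terms: unless something else is named, an energy here is an electronic energy at ωB97M-V/def2-TZVP on geometries from B3LYP-D3(BJ)/def2-SVP in the gas phase and a barrier is counted from the reactant at its lowest located minimum. On that footing the azide faces a barrier of 20.3 kcal/mol in electronic energy above the reactant at its lowest located minimum at ωB97M-V/def2-TZVP//B3LYP-D3(BJ)/def2-SVP in the gas phase.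

Now the same structures go through other methods. Level after level on the same structures (the saddle point and the minima on both sides, from B3LYP-D3(BJ)/def2-SVP), the barrier in electronic energy above the reactant at its lowest located minimum in the gas phase reads 20.5 kcal/mol at B3LYP-D3(BJ)/def2-SVP, 20.2 kcal/mol at B3LYP-D3(BJ)/def2-TZVP, 22.5 kcal/mol at M06-2X/6-311+G(d,p), 20.8 kcal/mol at PBE0-D3(BJ)/def2-SVP and 20.3 kcal/mol at ωB97M-V/def2-TZVP. Each value can be laid beside the one from the method that made the geometries. With the functional kept and the basis set changed, set against B3LYP-D3(BJ)/def2-SVP, B3LYP-D3(BJ)/def2-TZVP//B3LYP-D3(BJ)/def2-SVP moves the barrier, counted from the reactant at its lowest located minimum, by 0.3 kcal/mol: the two values count as about the same; both barriers are in electronic energy in the gas phase. With the basis set kept and the functional changed, set against B3LYP-D3(BJ)/def2-SVP, PBE0-D3(BJ)/def2-SVP//B3LYP-D3(BJ)/def2-SVP moves the barrier, counted from the reactant at its lowest located minimum, by 0.3 kcal/mol: the two values count as about the same; both barriers are in electronic energy in the gas phase. With both changed, set against B3LYP-D3(BJ)/def2-SVP, M06-2X/6-311+G(d,p)//B3LYP-D3(BJ)/def2-SVP raises the barrier, counted from the reactant at its lowest located minimum, by 2.0 kcal/mol; both barriers are in electronic energy in the gas phase.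

Where does the step lead, once the new ring is shut? The closure has a reaction energy of 1.4 kcal/mol in electronic energy between the minima at the two ends of the path at B3LYP-D3(BJ)/def2-SVP in the gas phase. It also has a reaction energy of -3.6 kcal/mol in electronic energy between the minima at the two ends of the path at ωB97M-V/def2-TZVP//B3LYP-D3(BJ)/def2-SVP in the gas phase.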